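`O=c1o[cH:7][cH:9][cH:5][cH:2]1.C[C:8](C)=[CH:1]C=O`

The single change between the two structures is the group on C1: formyl in `CC(C)=CC=O` and acetoxy in `CC(=O)OC=C(C)C`. Each partner meets the same six-membered ring, `O=c1cccco1`, and the reactions as drawn are `O=c1o[cH:7][cH:9][cH:5][cH:2]1.C[C:8](C)=[CH:1]C=O>>C[C:8]1(C)[C@H:2]2C(=O)O[C@H:7]([CH:9]=[CH:5]2)[C@@H:1]1C=O` and `O=c1o[cH:7][cH:9][cH:5][cH:2]1.CC(=O)O[CH:1]=[C:8](C)C>>CC(=O)O[C@H:1]1[C@@H:7]2OC(=O)[C@@H:2]([CH:5]=[CH:9]2)[C:8]1(C)C`. In both partners C1 is doubly bonded to C8, and C8 carries two methyl groups. Two bonds form, C7-C1 and C2-C8, and the ring gains a two-carbon bridge. The varied group sits on C1, an atom that gains a bond.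

Before any claim about this swap, three things have to be known. How high is the barrier in each member? What happens to each new bond at the transition state? Where does each reaction end?

Energies need a stated footing: energies are given in electronic energy at ωB97M-V/def2-TZVP//B3LYP-D3(BJ)/def2-SVP in the gas phase, unless something else is named, and a barrier is counted from the separated molecules. In the calculation, going from the formyl member to the acetoxy member raises the barrier in electronic energy above the separated molecules at ωB97M-V/def2-TZVP//B3LYP-D3(BJ)/def2-SVP in the gas phase by 1.3 kcal/mol, from 20.0 kcal/mol to 21.3 kcal/mol. A sceptic wants that gap at a second level too. As a check, the barrier in electronic energy above the separated molecules at B3LYP-D3(BJ)/def2-SVP in the gas phase for the formyl member, 16.5 kcal/mol, and that for the acetoxy member, 17.3 kcal/mol, are about the same.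

Next come the transition states, taken one bond at a time. The group stands on C1. The bond to ask about is C7-C1. How long is it in each member? In the optimised structures, C7-C1 at the transition state of the acetoxy member, 2.10 Å, is shorter than that bond at the transition state of the formyl member, 2.18 Å. What of the other new bond, C2-C8, at the carbon with the two methyl groups? Here C2-C8 at the transition state of the formyl member, 2.18 Å, is shorter than that bond at the transition state of the acetoxy member, 2.32 Å. Each member also has to be read on its own, as a pair of bonds. Inside the formyl member, C2-C8 at the transition state of the formyl member, 2.18 Å, and C7-C1, 2.18 Å, are about the same. Inside the acetoxy member, C2-C8 at the transition state of the acetoxy member, 2.32 Å, is longer than C7-C1, 2.10 Å.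

A distance is still one measure only, and a sceptic asks for a second. Here by bond order is meant the Wiberg bond order in the IAO basis, at B3LYP-D3(BJ)/def2-SVP. On that measure, C2-C8 and C7-C1 are about equally far along at the transition state of the formyl member. How far have the two bonds come on average? The mean share of their change in bond order that the two forming bonds have made at the transition state of the formyl member, 42%, and that at the transition state of the acetoxy member, 41%, are about the same, and the transition state is central in both members. How evenly do they change? The synchronicity at the transition state of the acetoxy member, 0.88, is smaller than that at the transition state of the formyl member, 0.95. Where does each reaction end? The reaction energy in electronic energy between the separate, relaxed molecules of the two sides at ωB97M-V/def2-TZVP//B3LYP-D3(BJ)/def2-SVP in the gas phase for the acetoxy member, -29.9 kcal/mol, is lower than that for the formyl member, -25.9 kcal/mol.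

One question remains. Does the barrier go along with the C2-C8 distance at the transition state?

In this pair the lower barrier in electronic energy above the separated molecules at ωB97M-V/def2-TZVP//B3LYP-D3(BJ)/def2-SVP in the gas phase goes with the shorter C2-C8 distance at the transition state.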